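`COC[C:7](=[CH2:4])[CH2:3][O:8][C:1](SC)=[S:6]>>COC[C:7]([CH2:4][S:6][C:1](SC)=[O:8])=[CH2:3]`

`CS[C:1]([O:8][CH2:3][C:7](c1ccncc1)=[CH2:4])=[S:6]>>CS[C:1](=[O:8])[S:6][CH2:4][C:7](c1ccncc1)=[CH2:3]`

One class holds both reactions shown: taken from left to right as drawn, either one is a [3,3] rearrangement of an O-allylic thiono compound to the S-allylic thiolo compound, drawn as one step.

Both reactions work on the same six atoms: the allyl carbons C3, C7 and C4, the carbon C1 with its methylthio group, and O8 and S6 on C1. The left-hand side of each is the compound with the allyl unit tied on through oxygen, at C3, and with sulfur as the doubly bonded atom on C1. The right-hand side is the compound with the allyl unit tied on through sulfur, at C4, and with oxygen as the doubly bonded atom on C1. The right-hand side has a new bond, S6-C4, and has lost O8-C3. C1-O8 rises to a double bond and S6-C1 drops to a single bond. Within the allyl unit, C3-C7 rises to a double bond and C7-C4 drops to a single bond. The one group changed stands on C7, the middle allyl carbon, on both sides of each reaction. In the methoxymethyl member it is a methoxymethyl group, joined through its methylene carbon. In the 4-pyridyl member it is a 4-pyridyl ring, joined through the carbon opposite the ring nitrogen. C7 is itself an atom whose bonds change.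

Structures are not part of the comparison: reactants and products are those of B3LYP-D3(BJ)/def2-SVP, and so are the harmonic frequencies; both reaction energies are defined alike: the difference between the reactant and the product, each at its lowest located minimum, with the left-hand side subtracted; a difference of 1.0 kcal/mol or less is too close to call; above that, the lower reaction energy is the more negative or less positive one; what is compared throughout is the reaction energy at B3LYP-D3(BJ)/def2-SVP in the gas phase; in the free energies the temperature is 298.15 K and each molecule is an ideal gas at 1 atm.

The methoxymethyl member has a reaction energy of -12.9 kcal/mol in electronic energy, the 4-pyridyl member one of -13.0 kcal/mol; the two differ by 0.1 kcal/mol: too close to call.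

In free energy the methoxymethyl member shows a reaction energy of -16.0 kcal/mol, the 4-pyridyl member one of -13.7 kcal/mol; the difference comes to 2.3 kcal/mol, and the lower value belongs to the methoxymethyl member.

Subtracting the methoxymethyl member's reaction energy from the 4-pyridyl member's gives the energy of a formal exchange: the 4-pyridyl member's reaction forwards, the methoxymethyl member's backwards.

Between electronic energy and free energy the shifts in reaction energy are -3.1 kcal/mol for the methoxymethyl member, -0.7 kcal/mol for the 4-pyridyl member: the difference goes from -0.1 kcal/mol to +2.3 kcal/mol, a change of 2.4 kcal/mol.

In this class, where 143 pairs of 121 reactions are counted, signs aside, the median is 0.8 kcal/mol for a reaction energy's shift and 0.5 kcal/mol for a difference's change, and 1.2 kcal/mol bounds the change in eight pairs out of ten; ranking is possible in electronic energy for 64 pairs: in free energy the ranking comes out the same in 47, opposite in 1, too close to call in 16; this pair is one of the pairs counted for the class.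

On a further pair from this class, the difference in free energy can be put equal to the one in electronic energy, a rule that is off by 1.2 kcal/mol or less eight times out of ten; in 47 of the 64 ranked pairs the lower member stays the same; one reaction energy alone shifts by 0.8 kcal/mol in the median, more than the 0.5 kcal/mol of a difference but short of double; the counts compare one setting with the other and give no verdict on the harmonic treatment.

In this pair the difference changes by 2.4 kcal/mol, outside the rule's 1.2 kcal/mol; and a ranking is possible in free energy (the methoxymethyl member lower) but not in electronic energy.

How often such an estimate holds was counted on some computed cases of the class; for further cases it may hold less often.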